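`C[C:4](=O)[CH2:1][CH:2](ON)[NH2:6]`

Which of the bonds C4-N6, C4-C1, N6-C2 and C2-C1 have to be made or broken in `C[C:4](=O)[CH2:1][CH:2](ON)[NH2:6]>>C[C:4](=O)[NH2:6].NO[CH:2]=[CH2:1]`? A carbon-nitrogen bond forms, a carbon-carbon bond breaks, a carbon-nitrogen bond breaks and a carbon-carbon single bond becomes a double bond: this step and the other members of its class, steps that start from one molecule, taken from two public data sets and computed anew, share this pattern of bonds. In the steps of one class the same bonds change and the same ones share an atom; the members have at most 10 non-hydrogen atoms.

What does the starting molecule carry at these atoms? `C[C:4](=O)[CH2:1][CH:2]([NH2:6])ON` is an open chain of four carbons. C4 is a ketone carbon that bears a methyl group and the carbonyl oxygen. C1 is a methylene carbon between C4 and C2. C2 bears one hydrogen, the amino group of N6 and an aminooxy group bound through its oxygen.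

Which bonds change between the labelled atoms? C4-N6 forms, joining the ketone carbon to the amino nitrogen. C4-C1 breaks, and N6-C2 breaks. C2-C1 rises to a double bond.

What shape do the reacting atoms take? At the saddle point C4, C1, C2 and N6 make up a ring of four atoms.

What does the step end in? It ends in two molecules. `C[C:4]([NH2:6])=O` is an amide, with N6 now on C4. In `[CH2:1]=[CH:2]ON`, C2 bears the aminooxy group and one hydrogen, and C1 is a methylene end.

Geometries from B3LYP-D3(BJ)/def2-SVP; on them electronic energies in the gas phase, barriers from the minimum at the reactant end of the path.

66.2 kcal/mol at M06-2X/def2-TZVP, 65.6 kcal/mol at ωB97M-V/def2-TZVP: this step's barrier moves by -0.6 kcal/mol between the two. Of its class 419 steps are computed alike: for them that move has a median of +0.1 kcal/mol, and eight of ten lie between -1.2 kcal/mol and +1.2 kcal/mol: this step lies inside that span.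

The class's median move is small, +0.1 kcal/mol, so it is the allowance that counts; what carries over to a next step computed alike is the barrier at M06-2X/def2-TZVP plus the class's median, with an allowance of 1.3 kcal/mol, as an estimate of the barrier at ωB97M-V/def2-TZVP: of the steps counted, eight of ten or more bear that out.

With nothing added this step's barriers at M06-2X/def2-TZVP and at ωB97M-V/def2-TZVP lie 0.6 kcal/mol apart; once the median is added the distance is 0.7 kcal/mol (the sum: 66.3 kcal/mol): within the allowance; here the barrier at M06-2X/def2-TZVP taken as it is lies nearer than the sum. This step is itself among the 419 steps counted.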